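A: The forecaster saw the structures, the bonds that change, the level and the medium, and no number from the calculation. The step as drawn is `c1cc(-c2cn[c:1]([N:6]=[N+:2]=[N-:9])[n:4]c2)ccn1>>c1cc(-c2cn[c:1]3[n:6][n:2][n:9][n:4]3c2)ccn1`.

B: What kind of step is that?

A: As drawn, from left to right, this step is an azide-tetrazole ring closure.

B: Read the drawing for me.

A: C1 carries the azide chain through N6, with N2 in the middle and N9 at its end. N4 is the ring nitrogen bonded to C1. That six-membered ring holds a second nitrogen and carries another six-membered ring with one nitrogen of its own. The bond N4-N9 forms, and the product has a five-membered ring fused to the six-membered one.

B: What height did the forecaster reason toward?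

A: The forecaster reasoned that N4 would have to act as the nucleophile. It thought that the second ring nitrogen would drain further density from N4. It thought that the pyridyl substituent would be withdrawing and of no help. The forecaster judged that N9 would be a decent electrophile. The forecaster concluded that the barrier would stand above that of a more electron-rich ring nitrogen.

B: And the look of the transition state?

A: The forecaster reasoned that a closure of this kind would pass the saddle with the new bond still long. It expected the azide to be bent there and N9 to be not yet pyramidal, though it was mistaken to suppose that N9 ever becomes pyramidal, since N9 has only two neighbours even in the product. It judged that the transition state should lie roughly midway in distance and in charge redistribution, so it should be central.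

B: Then to the calculation. How are its energies defined?

A: Unless something else is named, an energy here is a free energy (low modes after Grimme, 1 atm) at ωB97M-V/def2-TZVP on geometries from B3LYP-D3(BJ)/def2-SVP in the gas phase, and a barrier is counted from the minimum at the reactant end of the path. The calculation locates a transition state with a single imaginary frequency of 312i cm-1. The path has a single stage.

B: How high is it?

A: Closing the ring costs a 24.3 kcal/mol barrier in free energy (low modes after Grimme, 1 atm) above the minimum at the reactant end of the path at ωB97M-V/def2-TZVP//B3LYP-D3(BJ)/def2-SVP in the gas phase. The blind forecast of 24.0 kcal/mol for the barrier in free energy (low modes after Grimme, 1 atm) above the minimum at the reactant end of the path at ωB97M-V/def2-TZVP//B3LYP-D3(BJ)/def2-SVP in the gas phase came out 0.3 kcal/mol too low, which counts as a hit. The closed ring comes with a reaction energy in free energy (low modes after Grimme, 1 atm) between the minima at the two ends of the path at ωB97M-V/def2-TZVP//B3LYP-D3(BJ)/def2-SVP in the gas phase that comes to 3.2 kcal/mol.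

B: What about the new bond?

A: For scale, the calculation has N4-N9 at 1.35 Å at the product end of the path. The optimised structure has N4-N9 at 1.93 Å at the transition state. The forecast of 2.05 Å for N4-N9 came out 0.12 Å too long, which counts as a hit.

B: Now the electrons.

A: For these, the bond orders are of Wiberg's kind, in the IAO basis and the charges are IAO charges, at B3LYP-D3(BJ)/def2-SVP. The calculation pairs N4 with a charge of -0.33 e at the reactant end of the path with N4 with a charge of -0.19 e at the transition state. Its partner shows N9 with a charge of -0.11 e at the reactant end of the path and N9 with a charge of -0.06 e at the transition state.

B: How far have the bonds come?

A: The structure has a bond order of 0.48 for N4-N9, a bond order of 1.22 for C1-N6 and a bond order of 2.08 for N2-N9. N4-N9 stands at 39% of its change in bond order. The blind forecast that the transition state would be central does not hold: this is an early transition state.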